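`[Cl:7][C:5][Cl:8].FC(F)(F)c1ccc([C:3]#[C:4]c2ccccc2)cc1`

Bonds C5-C3, C5-C4 and C3-C4 are the ones to watch in `[Cl:7][C:5][Cl:8].FC(F)(F)c1ccc([C:3]#[C:4]c2ccccc2)cc1>>FC(F)(F)c1ccc([C:3]2=[C:4](c3ccccc3)[C@:5]2([Cl:7])[Cl:8])cc1`. The step drawn here, read from left to right, is an addition of a singlet carbene to an alkyne (a cyclopropene forms). C5-C3 and C5-C4 are the two bonds to make, and both start from the same carbon, C5. No bond on the drawing is broken outright: C3-C4 is a triple bond in the alkyne and a double bond in the product, so it gives up one of its three bonds and the two carbons stay joined. On the left stand two separate molecules. One is dichlorocarbene, `[Cl:7][C:5][Cl:8]`, a neutral molecule. Its carbon C5 carries Cl7 and Cl8 and has two bonds in all. The other is the alkyne `FC(F)(F)c1ccc([C:3]#[C:4]c2ccccc2)cc1`, with a different aryl group at each end. C3 bears a benzene ring with a trifluoromethyl group at the position opposite the alkyne, and C4 bears a plain phenyl ring. The two aryl groups differ, so C3 and C4 are unlike ends of the alkyne, and C5 bonds to both of them. On the right stands a single molecule, `FC(F)(F)c1ccc([C:3]2=[C:4](c3ccccc3)[C:5]2([Cl:7])[Cl:8])cc1`, built around a three-membered ring of carbon atoms. In that product C5 has four bonds, and it is the saturated corner of the ring, opposite C3-C4. Its two chlorines are alike, so C5 is no stereocentre. C3 and C4 each carry their aryl group on the ring's double bond. Both reaction energies are differences between the separate, relaxed molecules of the two sides, product side less reactant side; the class is one in which two molecules become one; everything here is at B3LYP-D3(BJ)/def2-SVP in the gas phase, the geometries and harmonic frequencies too. For this step the calculation gives a reaction energy of -75.4 kcal/mol in electronic energy and of -72.0 kcal/mol with zero-point energy: its correction is +3.4 kcal/mol. Every vibration keeps some energy even at absolute zero, its zero-point energy; where two molecules join, part of their translation and rotation turns into new vibrations, which add to the product side's zero-point energy. Class aside, over 22,029 computed steps in which two molecules become one, none larger than 28 non-hydrogen atoms, the corrections centre on a median of +4.5 kcal/mol, with four in five between +3.4 kcal/mol and +5.6 kcal/mol; for a similar step of a class not counted here: add 4.5 kcal/mol to its electronic reaction energy; margin 1.1 kcal/mol. That count is mostly of cycloadditions, though, and a whole class of any kind can lie outside its margin. In this one class 239 steps are counted: median correction +3.7 kcal/mol, four fifths of them between +3.4 kcal/mol and +3.9 kcal/mol; this step lies at the lower end of that range. Knowing the class sharpens the estimate: add 3.7 kcal/mol to the electronic reaction energy of a further step to reach the one with zero-point energy, margin 0.3 kcal/mol, that range's farthest reach from its median; the two margins come from how far the corrections scatter; the error of the level itself is in neither. For this step the count of molecules alone leads to -70.9 kcal/mol, the calculation to -72.0 kcal/mol: a gap of 1.1 kcal/mol, inside the count's margin of 1.1 kcal/mol. Worked with the class's median, -75.4 kcal/mol plus 3.7 kcal/mol comes to -71.7 kcal/mol, 0.3 kcal/mol from the computed -72.0 kcal/mol, inside the class's margin of 0.3 kcal/mol; on this step the class's rule is the closer of the two.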